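Question: for the ring closure `COC(=O)[N-:6][N+:3](C)=[CH2:7].CO[CH:8]=[CH2:5]>>COC(=O)[N:6]1[N:3](C)[CH2:7][C@H:8](OC)[CH2:5]1`, how does the computed barrier depend on the level at which the energy is evaluated?

Answer. Two bonds have to be made: C7-C8 forms and N6-C5 forms. No bond of the drawn structures is broken outright. C7-N3 drops to a single bond, and C8-C5 drops to a single bond as well. The three reacting atoms of `COC(=O)[N-:6][N+:3](C)=[CH2:7]` are C7, N3 and N6. C7 is a methylene end, N3 carries a methyl group and the formal positive charge, and N6 carries the formal negative charge and the ester carbonyl. The two reacting atoms of `CO[CH:8]=[CH2:5]` are C8, which bears the methoxy group, and the methylene end C5. Joining C7 to C8 and N6 to C5 closes a ring, so the product `COC(=O)[N:6]1[N:3](C)[CH2:7][C@H:8](OC)[CH2:5]1` holds a five-membered ring made of N6, N3, C7, C8 and C5, with the methoxy group on the carbon next to C7. The transition state located for this step has the exo shape.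

The saddle point and the minima on both sides of it were optimised at B3LYP-D3(BJ)/def2-SVP in the gas phase. The two other levels are single points on these structures. What remains open is this: by how much does the barrier differ when the energy is taken at each of the other two levels, and which way does each shift go? What does the same change of level do to the reaction energy?

A convention comes before any energy: barriers are counted from the separated molecules; unless something else is named they are given in electronic energy, in the gas phase, at B3LYP-D3(BJ)/def2-SVP.

The shifts come next, beginning with the level that has the same basis set as the geometry's own. Set against B3LYP-D3(BJ)/def2-SVP, B3LYP/def2-SVP//B3LYP-D3(BJ)/def2-SVP raises the barrier, counted from the separated molecules, by 7.8 kcal/mol, both in electronic energy in the gas phase. Then comes the level with the other name and the other basis set. Set against B3LYP-D3(BJ)/def2-SVP, M06-2X/def2-TZVP//B3LYP-D3(BJ)/def2-SVP raises the barrier, counted from the separated molecules, by 6.4 kcal/mol, both in electronic energy in the gas phase.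

Now the barriers themselves, in the same order of levels. Keeping the structures of the saddle point and of the minima on both sides as B3LYP-D3(BJ)/def2-SVP gave them, the barrier in electronic energy above the separated molecules in the gas phase is 7.0 kcal/mol at B3LYP-D3(BJ)/def2-SVP, 14.8 kcal/mol at B3LYP/def2-SVP and 13.4 kcal/mol at M06-2X/def2-TZVP.

The reaction energies have the same sequence of levels. At the geometry's own level the calculation finds a reaction energy in electronic energy between the separate, relaxed molecules of the two sides at B3LYP-D3(BJ)/def2-SVP in the gas phase that comes to -46.3 kcal/mol. The second level yields a reaction energy in electronic energy between the separate, relaxed molecules of the two sides at B3LYP/def2-SVP//B3LYP-D3(BJ)/def2-SVP in the gas phase that comes to -39.8 kcal/mol. The third level has a reaction energy in electronic energy between the separate, relaxed molecules of the two sides at M06-2X/def2-TZVP//B3LYP-D3(BJ)/def2-SVP in the gas phase that comes to -45.4 kcal/mol.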